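Let us start with what stands on the board. The first molecule, `C/[CH:1]=[N+:4](/C)[O-:9]`, has C1 doubly bonded to N4, and N4 carries the formal positive charge while O9 carries the negative one. C1 bears a methyl group and a hydrogen; N4 bears a methyl group of its own. The second molecule, `NC(=O)[CH:5]=[CH2:8]`, is an alkene with a primary amide group on C5, and C8 is its unsubstituted methylene end.

Now we draw the product, `C[C@H:1]1[N:4](C)[O:9][C@@H:5](C(N)=O)[CH2:8]1`. Two bonds form: C1-C8 is a new bond between the two carbon ends, and O9-C5 is a new bond from the oxygen to the carbon that holds the amide group. In the drawing C1-N4 drops to a single bond, and C8-C5 drops to a single bond as well. The product ring has five members, and the amide group ends up on the carbon next to the ring oxygen. The saddle point that we have located is the exo one, with the amide carbonyl group s-cis to the reacting C8-C5 double bond.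

We optimised that saddle point and the minima on both sides at B3LYP-D3(BJ)/def2-SVP, and every other level is a single point on those structures. What do we want to know? How high is the barrier at the level of the geometries? What do the other two levels say for the same step? And how many kilocalories lie between a number quoted at one level and a number quoted at another?

Before any energy goes on the board, we fix the convention: what follows is electronic energy at B3LYP-D3(BJ)/def2-SVP in the gas phase wherever nothing else is named, with each barrier counted from the separated molecules.

With that settled we write the barriers in a row, going through the levels by name: the barrier in electronic energy above the separated molecules in the gas phase, always with the saddle point and the minima on both sides as optimised at B3LYP-D3(BJ)/def2-SVP, comes to 3.0 kcal/mol at B3LYP-D3(BJ)/def2-SVP, 9.0 kcal/mol at B3LYP-D3(BJ)/def2-TZVP and 9.2 kcal/mol at ωB97X-D/6-311+G(d,p).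

The reaction energies get a corner of their own. For the level of the geometries we write down a reaction energy in electronic energy between the separate, relaxed molecules of the two sides at B3LYP-D3(BJ)/def2-SVP in the gas phase that comes to -32.8 kcal/mol. Next to it stands a reaction energy in electronic energy between the separate, relaxed molecules of the two sides at B3LYP-D3(BJ)/def2-TZVP//B3LYP-D3(BJ)/def2-SVP in the gas phase that comes to -25.1 kcal/mol. The third entry is a reaction energy in electronic energy between the separate, relaxed molecules of the two sides at ωB97X-D/6-311+G(d,p)//B3LYP-D3(BJ)/def2-SVP in the gas phase that comes to -33.9 kcal/mol.

Now back to the barrier, and to the differences against the level of the geometries, in the same order. For the first of the two single-point levels, set against B3LYP-D3(BJ)/def2-SVP, B3LYP-D3(BJ)/def2-TZVP//B3LYP-D3(BJ)/def2-SVP raises the barrier, counted from the separated molecules, by 6.0 kcal/mol, both in electronic energy in the gas phase. For the other one, set against B3LYP-D3(BJ)/def2-SVP, ωB97X-D/6-311+G(d,p)//B3LYP-D3(BJ)/def2-SVP raises the barrier, counted from the separated molecules, by 6.2 kcal/mol, both in electronic energy in the gas phase.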